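`C[C:6]1=[C:5](c2ncco2)[C@@H:1]2CC[C@H:7]1[C:3]2=[O:4]`

I have this bridged ketone with an oxazole ring on it: how does it lose its carbonyl carbon, and how high is the climb?

Let us start with what the drawing gives you. The carbonyl carbon C3 bears the oxygen O4 and is bonded to two ring carbons, C1 and C7. Each of those two carries a hydrogen and stands next to one end of a carbon-carbon double bond: C1 is bonded to C5, and C7 is bonded to C6. C5 carries the oxazole ring, joined through the ring carbon that lies between its nitrogen and its oxygen. C6 carries a methyl group. A chain of two methylene groups links C1 and C7 on the other side, so C1, C5, C6, C7 and those two methylene carbons make a six-membered ring, and C3 spans that ring as a one-carbon bridge. Here is the whole change as drawn: `C[C:6]1=[C:5](c2ncco2)[C@@H:1]2CC[C@H:7]1[C:3]2=[O:4]>>C[C:6]1=[CH:7]CC[CH:1]=[C:5]1c1ncco1.[C-:3]#[O+:4]`.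

The step drawn here, read from left to right, is a cheletropic loss of carbon monoxide from a cyclic ketone to a diene.

Now read the bonds off the two sides. C1-C3 and C7-C3 break, and C3 leaves with O4 as carbon monoxide, in which the carbon-oxygen bond rises to a triple bond. In the ring, C1-C5 rises to a double bond, C6-C7 rises to a double bond, and C5-C6 drops to a single bond. The ring stays six-membered, and the oxazole ring and the methyl group stay on their carbons.

Before any number, take the forecast made from the structures alone. The two breaking bonds have different neighbours: C1 lies next to the carbon with the oxazole ring, and C7 lies next to the carbon with the methyl group. The forecaster reasoned, mistakenly, that electron density developing at C1 would spread into the C5-C6 double bond and on into the oxazole ring; such density can reach C6, but not the oxazole ring, which sits on C5, the middle carbon of the allyl unit. It concluded that C1-C3 should lengthen ahead of C7-C3. The forecaster expected a single transition state with no intermediate, and it judged that the path would run in one stage. The forecaster reasoned that two carbon-carbon bonds would have to stretch at once, and it concluded that the transition state would be central. For the height of the barrier the forecaster reasoned from unsubstituted parents of this type, and it guessed a figure from them. Keep those guesses in mind as we walk along the path.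

Now to the calculation. Barriers are counted from the minimum at the reactant end of the path; unless something else is named they are given in electronic energy, in the gas phase, at B3LYP-D3(BJ)/def2-SVP. The bond orders are of Wiberg's kind, in the IAO basis and the charges are IAO charges.

Both breaking bonds end on C3, and that atom is the one to watch. Take the two lengths and the two bond orders at each point, and compare them yourself. Here is a point on the climb. At 23% of the stretch of the path in which the bonds change the electronic energy at B3LYP-D3(BJ)/def2-SVP in the gas phase is 23.6 kcal/mol above the minimum at the reactant end of the path, with C1-C3 at 1.71 Å (bond order 0.80), C7-C3 at 1.92 Å (0.65).

Where along this stretch does the top of the climb come? The transition state comes at 51% of the stretch of the path in which the bonds change. The blind forecast that the transition state would be central holds: judged by how far the bond changes have come, the transition state is central.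

And how high is that top? The climb comes out as a barrier of 36.4 kcal/mol in electronic energy above the minimum at the reactant end of the path at B3LYP-D3(BJ)/def2-SVP in the gas phase. Beside it stands a barrier of 39.6 kcal/mol in electronic energy above the minimum at the reactant end of the path at ωB97M-V/def2-TZVP//B3LYP-D3(BJ)/def2-SVP in the gas phase. On the height of the climb: the blind forecast of 30.0 kcal/mol for the barrier in electronic energy above the minimum at the reactant end of the path at B3LYP-D3(BJ)/def2-SVP in the gas phase lies 6.4 kcal/mol under the calculated value.

Do the two bonds to C3 change together, or one after the other? C1-C3 reaches half of its change at 49% of the stretch of the path in which the bonds change, and C7-C3 reaches half of its change at 41% of that stretch. On that sequence, the blind forecast that C1-C3 would change before C7-C3 along the path has the numbers leaning against it: they put C7-C3 ahead, though not by enough on every measure for a firm call. As for the shape of the profile, the forecast that the path would run in one stage holds: the path runs in one stage.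

Now follow the two bonds over the top, to a point at the close of the stretch, and look again at the carbonyl carbon and its two ring neighbours. At 99% of the stretch of the path in which the bonds change the electronic energy at B3LYP-D3(BJ)/def2-SVP in the gas phase is 21.8 kcal/mol above the minimum at the reactant end of the path, with C1-C3 at 2.60 Å (bond order 0.06), C7-C3 at 2.70 Å (0.05).

The point at 99% of that stretch is not the path's end: its energy stands 10.8 kcal/mol above the minimum at the product end of the path. The step has a reaction energy of 11.0 kcal/mol in electronic energy between the minima at the two ends of the path at B3LYP-D3(BJ)/def2-SVP in the gas phase.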